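`c1ccc([CH:6]=[N+:9]=[N-:7])cc1.N#CC[C:2]#[CH:4]>>N#CC[C:2]1=[CH:4][C@H:6](c2ccccc2)[N:9]=[N:7]1`

`CC(C)(C)[CH:6]=[N+:9]=[N-:7].N#CC[C:2]#[CH:4]>>CC(C)(C)[C@@H:6]1[N:9]=[N:7][C:2](CC#N)=[CH:4]1`

The two reactions shown share their class: either one, taken from left to right as drawn, is a 1,3-dipolar cycloaddition of a diazo compound to an alkyne.

The single change between the two structures is the group on C6: the phenyl member carries a phenyl ring there, the tert-butyl member a tert-butyl group. On the left-hand side of each reaction stand two separate molecules: the diazo compound, a chain of C6, N9 and N7 with a positive formal charge on N9 and a negative one on N7, and the alkyne, whose triple bond joins the terminal carbon C4 to C2, which bears a cyanomethyl group. On the right-hand side stands one molecule, with no formal charge on any atom and a five-membered ring of C6, C4, C2, N7 and N9. Two bonds are new in both reactions: C6-C4 and N7-C2. No bond is gone outright. C6-N9 drops to a single bond, and C4-C2, triple on the left-hand side, is a double bond on the right-hand side. In the phenyl member and the tert-butyl member alike, the changed group sits directly on C6, an atom whose bonds change: on the left-hand side C6 is the carbon end of the diazo chain, on the right-hand side it is the ring carbon between C4 and N9.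

Two reaction energies within 1.0 kcal/mol of each other are too close to call; otherwise the more negative one is named as the lower; one definition serves both members: right-hand side less left-hand side, taken between the separate, relaxed molecules of the two sides; the structures of reactants and products were optimised once, in the gas phase, and both media use them; only the medium changes; the reaction energies stay electronic and at B3LYP-D3(BJ)/def2-SVP. In the gas phase the phenyl member shows a reaction energy of -52.3 kcal/mol, the tert-butyl member one of -61.1 kcal/mol, so that the tert-butyl member lies 8.8 kcal/mol lower. In a conductor-like polarizable continuum model of toluene, -52.4 kcal/mol is computed as the reaction energy of the phenyl member, -61.0 kcal/mol as that of the tert-butyl member: a difference of 8.6 kcal/mol, and the tert-butyl member lies lower. The difference, the tert-butyl member's reaction energy less the phenyl member's, is itself a reaction energy: that of a formal exchange, the tert-butyl member's reaction run forwards and the phenyl member's run backwards. On going from the gas phase to the conductor-like model of toluene the reaction energy of the phenyl member shifts by -0.1 kcal/mol, the one of the tert-butyl member by +0.1 kcal/mol; with its sign, the difference is -8.8 kcal/mol before and -8.6 kcal/mol after the change, 0.2 kcal/mol apart. In this class, where 329 pairs of 315 reactions are counted, the median sizes are 0.5 kcal/mol for the shift of a reaction energy and 0.3 kcal/mol for the change of a difference; in eight pairs out of ten the change stays at 0.8 kcal/mol or less; ranking is possible in the gas phase for 261 pairs: in the conductor-like model of toluene the ranking comes out the same in 241, opposite in none, too close to call in 20; this pair is part of that count. In the case of one more pair from this class, take the difference as it stands in the gas phase and use that value in the conductor-like model of toluene: eight pairs out of ten stay within 0.8 kcal/mol; in 241 of the 261 ranked pairs the lower member stays the same; for a single reaction energy the median shift is 0.5 kcal/mol, above the difference's 0.3 kcal/mol yet under two times that; what is measured is the change of medium, not the error of the continuum model. The rule, applied to this pair, misses by 0.2 kcal/mol, within the 0.8 kcal/mol allowed; the tert-butyl member stays the lower member, in the gas phase and in the conductor-like model of toluene.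

How often such an estimate holds was counted on some computed cases of the class; for further cases it may hold less often.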